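Both paths start from the same two molecules. One is `[CH2:3]=[S+:7][O-:5]`, in which the methylene carbon C3 is doubly bonded to S7 and S7 carries the oxygen O5. The other is `c1coc(C[C:6]#[CH:1])n1`, a terminal alkyne whose triple bond joins C1, which bears the hydrogen, to C6, which bears the methylene link to the oxazole ring. Both products contain a drawn ring of five members: C1, C6, C3, S7 and O5. At the transition state of each path, the reacting atoms form a ring of five atoms as well. On either path, C3-S7 drops to a single bond, and the triple bond between C1 and C6 becomes a double bond. S7 stays bonded to C3 and to O5 in both products.

What differs is which end of the alkyne meets which end of the other molecule. On the substituted carbon at carbon path, `[CH2:3]=[S+:7][O-:5].c1coc(C[C:6]#[CH:1])n1>>c1coc(C[C:6]2=[CH:1][O:5][S:7][CH2:3]2)n1`, C3-C6 forms and O5-C1 forms. The substituted alkyne carbon takes the methylene carbon, and the hydrogen-bearing carbon takes the oxygen. The side chain on C6 then stands next to C3 in the ring. On the substituted carbon at oxygen path, `[CH2:3]=[S+:7][O-:5].c1coc(C[C:6]#[CH:1])n1>>c1coc(C[C:6]2=[CH:1][CH2:3][S:7][O:5]2)n1`, C3-C1 forms and O5-C6 forms. Here the partners are exchanged, and the side chain on C6 stands next to O5 in the ring.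

Three questions are open. How far have the new bonds come at each transition state? How high is each barrier? And what distinguishes one saddle point from the other?

By bond order is meant the Wiberg bond order in the IAO basis, at B3LYP-D3(BJ)/def2-SVP. Take the substituted carbon at carbon path. C3-C6 has made 35% of its change in bond order at the transition state of the substituted carbon at carbon path, and O5-C1 has made 27% of its change in bond order. On average the two forming bonds stand at 31% of their change in bond order.

The substituted carbon at oxygen path has its own pair of new bonds. C3-C1 has made 37% of its change in bond order at the transition state of the substituted carbon at oxygen path, and O5-C6 has made 22% of its change in bond order. On average the two forming bonds stand at 29% of their change in bond order. As for the position of these saddle points along the path, the transition state is early in both paths.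

The next question is their height. What follows is electronic energy at ωB97M-V/def2-TZVP on geometries from B3LYP-D3(BJ)/def2-SVP in the gas phase, with each barrier counted from the separated molecules, wherever nothing else is named. In the calculation, going from the substituted carbon at oxygen path to the substituted carbon at carbon path raises the barrier in electronic energy above the separated molecules at ωB97M-V/def2-TZVP//B3LYP-D3(BJ)/def2-SVP in the gas phase by 2.3 kcal/mol, from 19.8 kcal/mol to 22.1 kcal/mol. On these barriers, the substituted carbon at oxygen path is favoured over the substituted carbon at carbon path, of the paths computed.

What separates the two transition states? The extent of bond making is one thing to ask about. The mean share of their change in bond order that the two forming bonds have made at the transition state of the substituted carbon at oxygen path, 29%, and that at the transition state of the substituted carbon at carbon path, 31%, are about the same. And how evenly do the two new bonds of each path advance? The synchronicity at the transition state of the substituted carbon at carbon path, 0.87, is larger than that at the transition state of the substituted carbon at oxygen path, 0.74.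

The two product rings can be set side by side as well: the reaction energy in electronic energy between the separate, relaxed molecules of the two sides at ωB97M-V/def2-TZVP//B3LYP-D3(BJ)/def2-SVP in the gas phase on the substituted carbon at oxygen path, -55.0 kcal/mol, is lower than that on the substituted carbon at carbon path, -53.2 kcal/mol. The same two saddle points also carry a further pair of barriers in the calculation: the barrier in electronic energy above the separated molecules at B3LYP-D3(BJ)/def2-SVP in the gas phase on the substituted carbon at oxygen path, 9.9 kcal/mol, is lower than that on the substituted carbon at carbon path, 11.4 kcal/mol.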